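One bond has to be made in `FC(F)(F)[C:7](=[CH2:1])[N-:3][N+:5]#[C:6]C1CCCC1>>FC(F)(F)[C:7]1=[N:3][N:5]=[C:6](C2CCCC2)[CH2:1]1`: C6-C1 forms and closes the ring. No bond breaks outright in the drawing. In the same step C7-C1 drops to a single bond, N3-C7 rises to a double bond and C6-N5 drops to a double bond. The reactant carries a formal negative charge on N3 and a formal positive charge on N5, and the product carries neither. The product has a five-membered ring of C1, C7, N3, N5 and C6, with the trifluoromethyl group on C7 and the cyclopentyl group on C6. The step drawn here, read from left to right, is a 1,5-electrocyclisation of an N-vinyl nitrile imine.

On which geometries do the energies rest? The saddle point and the minima on both sides were optimised at B3LYP-D3(BJ)/def2-SVP, and each other level is a single point on those geometries. Three questions remain open. How high is the barrier at each level, how much energy lies between the two ends, and how far does each barrier stand from the one at the geometry's own level?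

Start with the geometry's own level. From here on, energies are given in electronic energy at B3LYP-D3(BJ)/def2-SVP in the gas phase and a barrier is counted from the minimum at the reactant end of the path, unless something else is named. The calculation gives a barrier that comes to 20.2 kcal/mol above the minimum at the reactant end of the path, in electronic energy at B3LYP-D3(BJ)/def2-SVP in the gas phase.

What do the single points give for this saddle point? The first of them yields a barrier that comes to 18.8 kcal/mol above the minimum at the reactant end of the path, in electronic energy at B3LYP/6-31G(d)//B3LYP-D3(BJ)/def2-SVP in the gas phase. The next one has a barrier that comes to 18.0 kcal/mol above the minimum at the reactant end of the path, in electronic energy at B3LYP-D3(BJ)/6-31G(d)//B3LYP-D3(BJ)/def2-SVP in the gas phase. With the basis set changed, the saddle point stands at a barrier that comes to 19.2 kcal/mol above the minimum at the reactant end of the path, in electronic energy at B3LYP-D3(BJ)/def2-TZVP//B3LYP-D3(BJ)/def2-SVP in the gas phase. A change of functional brings a barrier that comes to 18.3 kcal/mol above the minimum at the reactant end of the path, in electronic energy at PBE0-D3(BJ)/def2-TZVP//B3LYP-D3(BJ)/def2-SVP in the gas phase. The last of the single points carries a barrier that comes to 17.0 kcal/mol above the minimum at the reactant end of the path, in electronic energy at ωB97M-V/def2-TZVP//B3LYP-D3(BJ)/def2-SVP in the gas phase.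

How much energy lies between the two ends of the step? The geometry's own level assigns a reaction energy that comes to -34.6 kcal/mol between the minima at the two ends of the path, in electronic energy at B3LYP-D3(BJ)/def2-SVP in the gas phase. The first single point yields a reaction energy that comes to -38.2 kcal/mol between the minima at the two ends of the path, in electronic energy at B3LYP/6-31G(d)//B3LYP-D3(BJ)/def2-SVP in the gas phase. The second has a reaction energy that comes to -39.0 kcal/mol between the minima at the two ends of the path, in electronic energy at B3LYP-D3(BJ)/6-31G(d)//B3LYP-D3(BJ)/def2-SVP in the gas phase. The third brings a reaction energy that comes to -35.2 kcal/mol between the minima at the two ends of the path, in electronic energy at B3LYP-D3(BJ)/def2-TZVP//B3LYP-D3(BJ)/def2-SVP in the gas phase. The fourth carries a reaction energy that comes to -40.9 kcal/mol between the minima at the two ends of the path, in electronic energy at PBE0-D3(BJ)/def2-TZVP//B3LYP-D3(BJ)/def2-SVP in the gas phase. The fifth arrives at a reaction energy that comes to -45.1 kcal/mol between the minima at the two ends of the path, in electronic energy at ωB97M-V/def2-TZVP//B3LYP-D3(BJ)/def2-SVP in the gas phase.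

That leaves the distance of each barrier from the one at the geometry's own level, in the same order. For the first single point, with B3LYP-D3(BJ)/def2-SVP as the reference, B3LYP/6-31G(d)//B3LYP-D3(BJ)/def2-SVP gives a barrier, counted from the minimum at the reactant end of the path, that is 1.4 kcal/mol lower, in electronic energy in the gas phase. For the second, with B3LYP-D3(BJ)/def2-SVP as the reference, B3LYP-D3(BJ)/6-31G(d)//B3LYP-D3(BJ)/def2-SVP gives a barrier, counted from the minimum at the reactant end of the path, that is 2.2 kcal/mol lower, in electronic energy in the gas phase. For the third, with B3LYP-D3(BJ)/def2-SVP as the reference, B3LYP-D3(BJ)/def2-TZVP//B3LYP-D3(BJ)/def2-SVP moves the barrier, counted from the minimum at the reactant end of the path, by no more than 1.0 kcal/mol, in electronic energy in the gas phase: the two values count as about the same. For the fourth, with B3LYP-D3(BJ)/def2-SVP as the reference, PBE0-D3(BJ)/def2-TZVP//B3LYP-D3(BJ)/def2-SVP gives a barrier, counted from the minimum at the reactant end of the path, that is 1.9 kcal/mol lower, in electronic energy in the gas phase. For the fifth, with B3LYP-D3(BJ)/def2-SVP as the reference, ωB97M-V/def2-TZVP//B3LYP-D3(BJ)/def2-SVP gives a barrier, counted from the minimum at the reactant end of the path, that is 3.2 kcal/mol lower, in electronic energy in the gas phase.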